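`[H]/N=[CH:4]\C.[H]/N=[C:1](\C)[O:8]C`

Four atoms, C1, C4, H4 and O8, form the ring of the reacting atoms at the saddle point of `[H]/N=[CH:4]\C.[H]/N=[C:1](\C)[O:8]C>>C[OH:8].[H]/N=[C:4](C)/[C:1](C)=N/[H]`. The class of this step gathers steps that start from two molecules, drawn from a public data set and recomputed at one level, in each of which, as here, a carbon-carbon bond forms, a hydrogen-oxygen bond forms, a carbon-hydrogen bond breaks and a carbon-oxygen bond breaks. In the steps of one class the same bonds change and the same ones share an atom; the members have at most 10 non-hydrogen atoms. Ethanimine, `[H]/N=[CH:4]\C`, has at C4 three neighbours: H4, a methyl group and, through a double bond, a nitrogen that carries one hydrogen. Methyl ethanimidate, `[H]/N=[C:1](\C)[O:8]C`, has at C1 three neighbours: O8, a methyl group and, through a double bond, a nitrogen that carries one hydrogen. O8 has two neighbours, C1 and a methyl carbon. The group on C1 is a methoxy group. In each molecule the reacting carbon is the carbon of the carbon-nitrogen double bond. Four bonds change between the two molecules. C4-H4 breaks and C1-O8 breaks. C1-C4 forms and O8-H4 forms. The new bond C1-C4 joins the two reacting carbons in a diimine, `[H]/N=[C:4](C)/[C:1](C)=N/[H]`, where C1 and C4 each bear a methyl group, a double bond to a nitrogen with one hydrogen, and each other. The new bond O8-H4 makes the methoxy group into methanol, `C[OH:8]`, where O8 bears the former H4 and a methyl group. One level throughout, B3LYP-D3(BJ)/def2-SVP, geometries and harmonic frequencies included; 298.15 K, ideal gases at 1 atm each; in this class two molecules meet at the saddle point; each barrier is taken from the separated molecules. To reach a free energy of activation the electronic barrier is corrected for zero-point energy, for thermal enthalpy and, through minus the temperature times its change, for entropy. +7.8 kcal/mol: that is the correction of this step, whose barrier is 77.1 kcal/mol in electronic energy and 84.9 kcal/mol in free energy. Taken alone the entropy term amounts to +11.7 kcal/mol; joining two freely moving molecules into one unit at the saddle point trades translation and rotation for vibration. Over 71 counted steps of the class: a median correction of +8.2 kcal/mol, +6.4 kcal/mol to +9.4 kcal/mol for four in five; this step's correction lies inside that range. An estimate for a further step of the class: its electronic barrier and 8.2 kcal/mol on top, give or take 1.8 kcal/mol; at least four counted steps in five bear that out. This step's own sum, 85.3 kcal/mol, misses the computed 84.9 kcal/mol by 0.4 kcal/mol: inside the margin. This step's electronic barrier is better taken from ωB97M-V/def2-TZVP, which on the same geometries gives 84.3 kcal/mol.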